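On seeing `C#CC#N` and `CCOC`, the forecaster thought that neither partner was activated for an addition. The ether oxygen was thought to be a poor nucleophile, and the forecaster judged the nitrile carbon a poor electrophile. The forecaster reasoned that an uncharged pair would pay for this in the barrier. A primary carbon shifting within a four-atom array was expected to be costly as well, since the forecaster pictured the breaking and the forming bond at that carbon as unable to align well at once. The alkynyl group was expected to temper the cost somewhat by conjugation with the nitrile.

The structures as drawn fix what has to change. In the labelled reaction `C#C[C:5]#[N:7].C[O:8][CH2:6]C>>C#C/[C:5](=[N:7]/[CH2:6]C)[O:8]C`, C6-N7 forms, O8-C5 forms and C6-O8 breaks. The triple bond between C5 and N7 in the reactant is drawn as a double bond in the product `C#C/[C:5](=[N:7]/[CH2:6]C)[O:8]C`. The four reacting atoms C5, N7, C6 and O8 make up a ring of four at the transition state. The methyl group on O8 and the ethynyl group on C5 appear unchanged on both sides.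

On the geometry, the forecaster reasoned that oxygen attack on the nitrile carbon would come before the alkyl transfer. The bond from O8 to C5 was therefore expected to be advanced, and the bond from C6 to O8 was expected to be substantially stretched. The forecaster concluded that an advanced oxygen-carbon bond set against an incomplete carbon-nitrogen bond should place the transition state near the middle.

For the saddle point the calculation gives lengths of 2.41 Å for C6-N7 and 1.52 Å for O8-C5 and 2.06 Å for C6-O8 at the transition state. For what comes next, by bond order is meant the Wiberg bond order in the IAO basis, by charge the IAO charge, at B3LYP-D3(BJ)/def2-SVP on the data set's geometries. The calculation gives C6-N7 with a bond order of 0.36 at the transition state, O8-C5 with a bond order of 0.72 and C6-O8 with a bond order of 0.37. The former triple bond appears as C5-N7 with a bond order of 2.11. On how far each bond has come: C6-N7 has made 36% of its change in bond order, and O8-C5 has made 70% of its change in bond order. For the breaking bond, C6-O8 has made 62% of its change in bond order. Over the set, on average the three forming and breaking bonds stand at 56% of their change in bond order, and the calculation gives a synchronicity of 0.82 at the transition state. The charges at the two heteroatoms are given as a charge of -0.34 e on O8 at the transition state and a charge of -0.41 e on N7.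

The remaining question is how high the saddle point stands. On the convention: what follows is electronic energy at B3LYP-D3/TZVP in the gas phase wherever nothing else is named, with each barrier counted from the separate reactants, each as the data set optimised it on its own. The energies are the RGD1 data set's own, at B3LYP-D3/TZVP; the set assigned the saddle point to this reaction with a trained classifier and reports no path followed from it at a DFT level; bond orders and charges are ours, at B3LYP-D3(BJ)/def2-SVP on the data set's geometries. The calculation gives a barrier in electronic energy at B3LYP-D3/TZVP in the gas phase (above the separate reactants, each as the data set optimised it on its own) that comes to 72.3 kcal/mol. Between the two sides it gives a -8.4 kcal/mol reaction energy in electronic energy at B3LYP-D3/TZVP in the gas phase (between the molecules of the two sides, each as the data set optimised it on its own). For the back reaction it gives a reverse barrier of 80.7 kcal/mol in electronic energy at B3LYP-D3/TZVP in the gas phase (above the product as the data set optimised it on its own).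

The verdicts can now be taken item by item. On the new oxygen-carbon bond: the blind forecast of 1.75 Å for O8-C5 at the transition state is 0.23 Å longer than the calculated value. On the breaking bond: the forecast of 2.00 Å for C6-O8 is 0.06 Å shorter than the calculated value and counts as a hit. On the position of the saddle point: the blind forecast that the transition state would be central holds: the saddle point is central. On the barrier: the blind forecast of 47.0 kcal/mol for the barrier in electronic energy at B3LYP-D3/TZVP in the gas phase (above the separate reactants, each as the data set optimised it on its own) lies 25.3 kcal/mol under the calculated value.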